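`C[N:1]=[N+:5]=[N-:6].Fc1ccccc1[C:9]#[CH:8]`

Let us start with what sits where. On the azide, N1 carries a methyl group, and N5 and N6 carry no further group. On the alkyne, C9 bears a phenyl ring with a fluorine ortho to the point of attachment, and C8 bears a hydrogen. Here is the step as we draw it on the board: `C[N:1]=[N+:5]=[N-:6].Fc1ccccc1[C:9]#[CH:8]>>C[n:1]1[n:5][n:6][cH:8][c:9]1-c1ccccc1F`. As drawn, from left to right, this step is a 1,3-dipolar cycloaddition of an azide to an alkyne. N1-C9 forms and N6-C8 forms. The product carries a ring of five atoms, with the methyl group and the aryl ring on neighbouring ring atoms.

What can we say from these structures alone? The forecaster reasoned that an azide and an alkyne without copper should react slowly. The forecaster reasoned that this orientation brings the two substituents close and should carry a slight penalty. The forecaster thought the fluorine should give only a small acceleration. It thought the methyl group on the azide essentially neutral. For the product, the forecaster expected a negative reaction energy driven by the aromatic triazole, and it judged that the neighbouring methyl group should partly disrupt the aryl conjugation.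

Now we turn to the calculation. Unless something else is named, barriers are counted from the separated molecules and given in electronic energy, in the gas phase, at ωB97M-V/def2-TZVP//B3LYP-D3(BJ)/def2-SVP. The calculation finds a barrier that comes to 18.8 kcal/mol in electronic energy above the separated molecules at ωB97M-V/def2-TZVP//B3LYP-D3(BJ)/def2-SVP in the gas phase. The blind forecast of 26.0 kcal/mol for the barrier in electronic energy above the separated molecules at ωB97M-V/def2-TZVP//B3LYP-D3(BJ)/def2-SVP in the gas phase lies 7.2 kcal/mol over the calculated value.

Where do we put the zero? The two partners also form a complex, and that minimum gives us a second place to start. We write beside the first number a barrier that comes to 23.2 kcal/mol in electronic energy above the complex of the two partners at ωB97M-V/def2-TZVP//B3LYP-D3(BJ)/def2-SVP in the gas phase. How far apart do the two zeros stand? Counted from the complex of the two partners the barrier in electronic energy at B3LYP-D3(BJ)/def2-SVP in the gas phase is 6.2 kcal/mol higher than counted from the separated molecules. The depth of the complex is no sharp number here: in a double-zeta basis close partners borrow each other's basis functions, and that lowers both the complex and the transition state by a few kcal/mol against the separated molecules.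

Now we hold the structures fixed and change the method alone. Level after level on the same structures (the saddle point and the minima on both sides, from B3LYP-D3(BJ)/def2-SVP), the barrier in electronic energy above the separated molecules in the gas phase reads 12.9 kcal/mol at B3LYP-D3(BJ)/def2-SVP, 17.0 kcal/mol at B3LYP-D3(BJ)/def2-TZVP, 17.0 kcal/mol at M06-2X/6-31G(d), 21.5 kcal/mol at M06-2X/def2-TZVP and 18.8 kcal/mol at ωB97M-V/def2-TZVP. Let us take these one at a time against the level of the geometries. First on the board, going from B3LYP-D3(BJ)/def2-SVP to B3LYP-D3(BJ)/def2-TZVP//B3LYP-D3(BJ)/def2-SVP, in electronic energy in the gas phase, raises the barrier, counted from the separated molecules, by 4.1 kcal/mol. Next, going from B3LYP-D3(BJ)/def2-SVP to M06-2X/6-31G(d)//B3LYP-D3(BJ)/def2-SVP, in electronic energy in the gas phase, raises the barrier, counted from the separated molecules, by 4.1 kcal/mol. Last of the three, going from B3LYP-D3(BJ)/def2-SVP to M06-2X/def2-TZVP//B3LYP-D3(BJ)/def2-SVP, in electronic energy in the gas phase, raises the barrier, counted from the separated molecules, by 8.6 kcal/mol.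

A solvent continuum enters now, and we treat the first solvent in two ways. Going from the gas phase to a conductor-like polarizable continuum model of acetonitrile at B3LYP-D3(BJ)/def2-SVP, in electronic energy, raises the barrier, counted from the separated molecules, by 2.2 kcal/mol. Beside it, going from the gas phase to the SMD (solvation model based on density) continuum model of acetonitrile at B3LYP-D3(BJ)/def2-SVP, in electronic energy, raises the barrier, counted from the separated molecules, by 1.1 kcal/mol. We swap the solvent and repeat both treatments. Going from the gas phase to a conductor-like polarizable continuum model of toluene at B3LYP-D3(BJ)/def2-SVP, in electronic energy, raises the barrier, counted from the separated molecules, by 1.3 kcal/mol. And going from the gas phase to the SMD (solvation model based on density) continuum model of toluene at B3LYP-D3(BJ)/def2-SVP, in electronic energy, moves the barrier, counted from the separated molecules, by 0.0 kcal/mol: the two values count as about the same.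

Where does the step lead? The path ends with a -71.1 kcal/mol reaction energy in electronic energy between the minima at the two ends of the path at ωB97M-V/def2-TZVP//B3LYP-D3(BJ)/def2-SVP in the gas phase. The board also carries a -69.0 kcal/mol reaction energy in electronic energy between the minima at the two ends of the path at B3LYP-D3(BJ)/def2-SVP in the gas phase. The step delivers a -75.5 kcal/mol reaction energy in electronic energy between the separate, relaxed molecules of the two sides at ωB97M-V/def2-TZVP//B3LYP-D3(BJ)/def2-SVP in the gas phase. The blind forecast of -58.0 kcal/mol for the reaction energy in electronic energy between the separate, relaxed molecules of the two sides at ωB97M-V/def2-TZVP//B3LYP-D3(BJ)/def2-SVP in the gas phase lies 17.5 kcal/mol over the calculated value.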